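`CC(=O)N[C:8](=[CH2:9])[CH2:2][CH2:7][C:5](NC(C)=O)=[CH2:6]`

An acetylamino group sits on C8 and another on C5, and these two carbons are the inner ends of the two alkenes in the drawing: `CC(=O)N[C:8](=[CH2:9])[CH2:2][CH2:7][C:5](NC(C)=O)=[CH2:6]>>CC(=O)N[C:8]([CH2:9][CH2:6][C:5](NC(C)=O)=[CH2:7])=[CH2:2]`. C8 holds a methylene end, C9, by a double bond, and C5 holds another, C6, in the same way. Between C8 and C5 runs a short link of two methylene carbons, C2 and C7, joined to each other by a single bond. Read along the backbone, that makes a chain of six carbons with a double bond at each end.

Across the arrow, C9-C6 forms and C2-C7 breaks. C8-C2 rises to a double bond and C7-C5 rises to a double bond, while C9-C8 drops to a single bond and C5-C6 drops to a single bond. Each nitrogen group stays on its own carbon. The step drawn here, read from left to right, is a Cope rearrangement. The molecules on the two sides of this step are the same, though atoms have changed places: the step is degenerate.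

Anyone planning to make use of this step wants a price for moving those bonds. The saddle point and the minima on both sides were optimised at B3LYP-D3(BJ)/def2-SVP, and M06-2X/6-311+G(d,p) and ωB97X-D/6-311+G(d,p) were then applied as single points on those geometries. In the optimised saddle point the reacting atoms form a ring of six atoms, in a boat shape. How high is that saddle point, and how far does the number depend on the level used?

The level is B3LYP-D3(BJ)/def2-SVP in the gas phase, the energies are given in electronic energy and a barrier is counted from the reactant at its lowest located minimum, unless something else is named. Taking the other two levels in turn, going from B3LYP-D3(BJ)/def2-SVP to M06-2X/6-311+G(d,p)//B3LYP-D3(BJ)/def2-SVP, in electronic energy in the gas phase, raises the barrier, counted from the reactant at its lowest located minimum, by 3.3 kcal/mol. For the second of them, going from B3LYP-D3(BJ)/def2-SVP to ωB97X-D/6-311+G(d,p)//B3LYP-D3(BJ)/def2-SVP, in electronic energy in the gas phase, raises the barrier, counted from the reactant at its lowest located minimum, by 6.0 kcal/mol.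

With those shifts in hand, what are the barriers themselves? With the saddle point and the minima on both sides kept as optimised at B3LYP-D3(BJ)/def2-SVP, the barrier in electronic energy above the reactant at its lowest located minimum in the gas phase comes to 39.5 kcal/mol at B3LYP-D3(BJ)/def2-SVP, 42.8 kcal/mol at M06-2X/6-311+G(d,p) and 45.5 kcal/mol at ωB97X-D/6-311+G(d,p).

Now the reaction energies, level by level. The calculation starts with a 0.0 kcal/mol reaction energy at B3LYP-D3(BJ)/def2-SVP in the gas phase, in electronic energy, between the reactant and the product, each at its lowest located minimum. Next comes a 0.0 kcal/mol reaction energy at M06-2X/6-311+G(d,p)//B3LYP-D3(BJ)/def2-SVP in the gas phase, in electronic energy, between the reactant and the product, each at its lowest located minimum. The remaining level brings a 0.0 kcal/mol reaction energy at ωB97X-D/6-311+G(d,p)//B3LYP-D3(BJ)/def2-SVP in the gas phase, in electronic energy, between the reactant and the product, each at its lowest located minimum.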